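`COC/[CH:7]=[S+:8]/[O-:6].C[C:9]#[C:3]c1ccoc1>>COC[C@H:7]1[S:8][O:6][C:9](C)=[C:3]1c1ccoc1`

`COC/[CH:7]=[S+:8]/[O-:6].C[C:9]#[C:3]Br>>COC[C@H:7]1[S:8][O:6][C:9](C)=[C:3]1Br`

Read from left to right, both reactions drawn here are of one class: each is a 1,3-dipolar cycloaddition of a sulfine (a thiocarbonyl oxide) to an alkyne.

One group separates the two drawings: C3 carries a 3-furyl ring in the 3-furyl member and a bromine atom in the bromo member. That group sits directly on a reacting atom. C3 is one end of a new bond. Everything else is common to both members. The sulfine is the same molecule in each: C7 carries a methoxymethyl group and one hydrogen and is double-bonded to the sulfur atom S8, which is joined to the oxygen atom O6. As drawn, S8 has a formal positive charge and O6 a formal negative charge. In the alkyne, C3 and C9 share the triple bond, and C9 carries a methyl group. In each member, two bonds form, C7-C3 and O6-C9, and nothing is drawn as broken. C7-S8 drops to a single bond, and C3-C9 drops to a double bond. Each product is a neutral five-membered ring of C7, S8, O6, C9 and C3. The methoxymethyl group stays on C7, now a stereocentre drawn as one configuration, the methyl group stays on C9, and the varied group stays on C3.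

The zero of both barriers is the separated molecules; a gap is called only where it is larger than 1.0 kcal/mol; no structure is optimised anew for either level: the geometries are those of B3LYP-D3(BJ)/def2-SVP; every barrier below is an electronic energy in the gas phase.

The barriers at B3LYP-D3(BJ)/def2-SVP are 11.0 kcal/mol for the 3-furyl member and 8.4 kcal/mol for the bromo member; between the two lies a gap of 2.6 kcal/mol, the bromo member being the lower.

At ωB97M-V/def2-TZVP the calculation gives 21.2 kcal/mol for the 3-furyl member and 19.3 kcal/mol for the bromo member; between the two lies a gap of 1.9 kcal/mol, the bromo member being the lower.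

Between B3LYP-D3(BJ)/def2-SVP and ωB97M-V/def2-TZVP the two barriers move by +10.2 kcal/mol (the 3-furyl member) and +10.9 kcal/mol (the bromo member); the bromo member's barrier less the 3-furyl member's makes a gap of -2.6 kcal/mol before the change and of -1.9 kcal/mol after, a move of 0.7 kcal/mol.

Across 562 counted pairs of 457 reactions in this class, the sizes of the moves have these medians: 10.3 kcal/mol for a barrier, 0.5 kcal/mol for a gap; for eight of ten gaps the move is 1.1 kcal/mol or less; of the 276 pairs whose gap is called at B3LYP-D3(BJ)/def2-SVP, the order is kept at ωB97M-V/def2-TZVP by 214, turned round by none and too close to call for 62; this pair is one of those counted.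

As for a further pair of this class, the gap at ωB97M-V/def2-TZVP is estimated as the gap at B3LYP-D3(BJ)/def2-SVP, plus or minus 1.1 kcal/mol in eight cases of ten; the barriers themselves move at least twice as far: 10.3 kcal/mol in the median against 0.5 kcal/mol; what is counted is how the change of level carries through a pair, not the error of either level.

With 0.7 kcal/mol, the move of this pair's gap lies within the 1.1 kcal/mol that eight of ten keep; and the order stands: the lower barrier is the bromo member's at B3LYP-D3(BJ)/def2-SVP and at ωB97M-V/def2-TZVP.

How often such an estimate holds was counted on some computed cases of the class; for further cases it may hold less often.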